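The forecaster could see the structures, the bonds that change, the level of theory and the medium; it could see no number of the calculation. The step as drawn is `C/[N:6]=[N:4]\[CH:7](C)C>>C/[N:6]=[NH+:4]\[C-:7](C)C`. In the reactant, C7 carries two methyl groups and H7 and is bonded to N4, and N4 is double-bonded to N6, which bears the third methyl group. In the product, the former H7 is attached to N4, which bears a formal positive charge, while C7 bears a formal negative charge. N4-H7 forms and C7-H7 breaks, so H7 moves between two atoms that are bonded to each other. At the transition state C7, N4 and H7 make up a three-membered ring, and N4-N6 lies outside it. The drawing keeps N4-N6 double and C7-N4 single on both sides.

The forecaster judged the product to be a zwitterion. The forecaster argued that nothing in the medium would stabilize its separated charges, and that it should therefore lie far above the neutral reactant. The two methyl groups on C7 were thought to destabilize the carbanion. The forecaster reasoned that a three-membered cyclic transition state should be intrinsically costly, since H7 would have to bridge two bonded atoms with poor overlap. The forecaster concluded that both costs should add to the barrier. The transition state should then resemble the zwitterionic product and lie late on the path. At such a point C7-H7 should be stretched, and N4-H7 should already be well formed.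

The energies come next. Energies are given in electronic energy at ωB97M-V/def2-TZVP//B3LYP-D3(BJ)/def2-SVP in the gas phase, unless something else is named, and a barrier is counted from the minimum at the reactant end of the path. Between the two ends of the step the calculation finds a reaction energy in electronic energy between the minima at the two ends of the path at ωB97M-V/def2-TZVP//B3LYP-D3(BJ)/def2-SVP in the gas phase that comes to 17.9 kcal/mol. The climb itself comes out as a barrier of 64.3 kcal/mol in electronic energy above the minimum at the reactant end of the path at ωB97M-V/def2-TZVP//B3LYP-D3(BJ)/def2-SVP in the gas phase. The blind forecast of 72.0 kcal/mol for the barrier in electronic energy above the minimum at the reactant end of the path at ωB97M-V/def2-TZVP//B3LYP-D3(BJ)/def2-SVP in the gas phase was 7.7 kcal/mol too high.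

The optimised structure at the top of the climb has a single imaginary frequency of 1684i cm-1, and along the path the bonds change in one stage. The geometry of the two bonds to hydrogen is the next question. The path opens with C7-H7 measuring 1.10 Å at the reactant end of the path and comes to C7-H7 measuring 1.42 Å at the transition state. The forecast of 1.48 Å for C7-H7 was 0.06 Å too long, which counts as a hit. The other bond to ask about is N4-H7. Set against N4-H7 measuring 1.02 Å at the product end of the path stands N4-H7 measuring 1.20 Å at the transition state. The forecast of 1.22 Å for N4-H7 was 0.02 Å too long, which counts as a hit.

Lengths alone leave open how the electrons are shared out. The charges are IAO charges and the bond orders are of Wiberg's kind, in the IAO basis, at B3LYP-D3(BJ)/def2-SVP. The pair of bonds to hydrogen shows N4-H7 with a bond order of 0.49 at the transition state and C7-H7 with a bond order of 0.36. The heavy-atom frame has C7-N4 with a bond order of 1.20 alongside N4-N6 with a bond order of 1.56. The migrating atom carries a charge of 0.11 e on H7 at the reactant end of the path, and then a charge of 0.27 e on H7 at the transition state. Of the stretching of the two forming and breaking bonds in the imaginary mode, N4-H7 makes up 43%; of the stretching of the two forming and breaking bonds in the imaginary mode, C7-H7 makes up 57%. N4-H7 has made 56% of its change in bond order at the transition state, and C7-H7 has made 62% of its change in bond order. On average the two forming and breaking bonds stand at 59% of their change in bond order. On the position along the path, the blind forecast that the transition state would be late does not hold: the transition state is central.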